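`O(C)c1[c:1](cccc1)[N:5]([CH3:4])[C:6](=[O:3])[c:2]1ccc(N2CCc3ccccc3C2)nc1`
`c1c(C)cc(C)c(c1C)C1C(=O)OC2(C=1O[C:7](=O)[C:11]([N:8]([CH3:12])[c:10]1ccccc1)=[O:9])CCCC2`

Start at the moving bond: C6-N5 in `O(C)c1[c:1](cccc1)[N:5]([CH3:4])[C:6](=[O:3])[c:2]1ccc(N2CCc3ccccc3C2)nc1`, case A, and C11-N8 in `c1c(C)cc(C)c(c1C)C1C(=O)OC2(C=1O[C:7](=O)[C:11]([N:8]([CH3:12])[c:10]1ccccc1)=[O:9])CCCC2`, case B. In each the step is a rotation about the carbon-nitrogen bond of an N-aryl amide. Look at what both axes share: the nitrogen carries a methyl group, C4 or C12, and an aromatic ring through C1 or C10, while the carbonyl carbon holds its oxygen, O3 or O9. Neither nitrogen has a hydrogen on it. The origin of both energies and geometries is a neural network potential named OrbMol v2. Now the differences at the axis: in case A, C6 bears a pyridine ring through C2, and the ring on N5 has a methoxy group on the carbon beside C1. In case B, C11 is bonded to a second carbonyl carbon, C7, and the ring on N8 is an unsubstituted phenyl. These molecules differ in more than the groups beside the axis. Further out, the pyridine ring of case A carries a tetrahydroisoquinoline through its ring nitrogen, while C7 of case B is an ester carbon whose oxygen leads to a lactone ring bearing a mesityl group and a spiro cyclopentane. Worth asking from the drawings alone: which axis pays the steeper toll?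

Walk through the motion atom by atom, beginning with the methoxy compound. C4 and C1 of case A trade places: C4 is on the side of O3 at the outset, C1 at the finish. C6-N5 of case A goes from 1.38 Å at the outset to 1.45 Å at the top and to 1.37 Å at the finish. A turn about C1-N5 of case A comes with the motion, and C6-C2 of case A turns as well on the way.

Same walk for the ester compound. The side of O9 of case B is held by C12 at the outset and by C10 at the finish. C11-N8 of case B reads 1.42 Å at the top, against 1.35 Å at the outset and 1.35 Å at the finish. The group joined through C7-C11 of case B turns as well, and the group joined through N8-C10 of case B turns as well.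

OrbMol v2 mimics ωB97M-V/def2-TZVPD. Energies next. Gas-phase electronic energy is meant, counted from the first minimum. The calculation returns a barrier of 13.2 kcal/mol for case A and a barrier of 18.3 kcal/mol for case B. A single starting conformer stands behind each barrier. The end of case A lies 4.5 kcal/mol above the start. The barrier of case B is 5.1 kcal/mol higher than that of case A. The second minimum of case B sits 6.0 kcal/mol above the first. A single transition state was located per molecule, and others may exist.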